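`C[C:7](c1ccccc1)=[N+:4]=[N-:5].C1[CH:8]=[CH:1]1`

On the diazo side, C7 carries a methyl group and a phenyl group and no hydrogen, and it is doubly bonded to N4, which is doubly bonded to the terminal N5. As drawn, N4 bears a formal positive charge and N5 a formal negative charge. On the other side stands cyclopropene, a ring of three carbons. C8 and C1 are its two doubly bonded carbons; each carries one hydrogen, and both are bonded to the methylene carbon of the ring. C8 and C1 carry the same groups, so the double bond has no distinguishable ends as drawn. The reaction is `C[C:7](c1ccccc1)=[N+:4]=[N-:5].C1[CH:8]=[CH:1]1>>C[C@@:7]1(c2ccccc2)[N:4]=[N:5][C@@H:1]2C[C@H:8]12`. Reading across the arrow, C7 is now bonded to C8, and N5 to C1. Two bonds form in the same step, C7-C8 and N5-C1, and nothing leaves: both nitrogens stay in the product. The chain C7, N4, N5 is thereby joined at both ends to the two carbons of the former double bond, so a ring closes. In the product this ring has five members: C7, N4, N5, C1 and C8. At the saddle point, the reacting atoms form a ring of five atoms. The product keeps the three-membered ring, which shares the C8-C1 bond with the new ring, so the bicycle has six ring atoms in all. N4 and N5 are drawn with a double bond on both sides of the arrow, and in the product neither bears a formal charge. C7 now has four single bonds, to the methyl group, the phenyl group, N4 and C8. C7, C1 and C8 are stereocentres in the product, and the drawing gives each a configuration. The methyl and phenyl groups keep all their bonds as drawn. How high is the saddle point between these structures? Each number in a solvent rests on single points at the gas-phase geometries, in electronic energy at B3LYP-D3(BJ)/def2-SVP, and is set against the gas phase; the barrier is counted from the complex of the two partners; up to 0.5 kcal/mol counts as about the same. For this step the calculation gives a barrier of 10.3 kcal/mol in the gas phase. The conductor-like model raises the barrier by 0.1 kcal/mol in acetonitrile and leaves it unchanged to the tenth of a kcal/mol in toluene: both count as about the same as in the gas phase. SMD raises the barrier by 0.2 kcal/mol in acetonitrile and raises it by 0.4 kcal/mol in toluene: both count as about the same as in the gas phase. Which of the two continuum models is used, the conductor-like one or SMD, moves the barrier by no more than 0.5 kcal/mol for either solvent. By charge is meant the IAO charge. The labelled atoms are C7, N4 and N5 of the diazo group and C8 and C1 of the ring double bond: C7-C8 and N5-C1 form, while C7-N4 and C8-C1 each drop to a single bond. Signs aside, the labelled atoms bear 0.11 e less charge at the transition state than at the reactant end of the path. In every 100 steps computed alike whose labelled atoms bear over 0.10 e less charge, signs aside, at the transition state, acetonitrile in the conductor-like model lowers the barrier in 31, raises it in 33 and leaves it about the same in 36: this step belongs to the 36 with about the same barrier; in SMD acetonitrile leaves this step's barrier about the same.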